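The bonds to be made and broken carry their atom labels in the reaction as drawn: `Fc1cc(F)cc([C:3]([CH:6]=[C:4]=[O:1])=[O:7])c1.C[C:8]#[CH:10]>>C[c:8]1[o:7][c:3](-c2cc(F)cc(F)c2)[cH:6][c:4](=[O:1])[cH:10]1`. As drawn, from left to right, this step is a [4+2] cycloaddition of an alpha-oxoketene with an alkyne to a 4H-pyran-4-one.

Two bonds have to be made, O7-C8 and C4-C10, and no atom loses a neighbour that it has in the reactants. The alpha-oxoketene is an open chain: O7 is double-bonded to C3, C3 is singly bonded to C6, C6 is double-bonded to C4, and C4 is double-bonded to O1. Beyond the chain, C3 bears the aryl group, a phenyl ring with a fluorine atom on each of the two positions meta to C3. C6 bears one hydrogen atom, and C4 bears none. The second molecule is propyne, whose triple bond joins C8 and C10. C8 bears the methyl group and C10 the terminal hydrogen atom. The drawing pairs the ends in one way: the methyl-bearing C8 goes to O7, and the hydrogen-bearing C10 goes to C4.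

Along the old chain, C3-C6 rises to a double bond, and O7-C3 and C6-C4 each drop to a single bond. C8-C10 passes from a triple bond to a double bond. The aryl group, its two fluorine atoms and the methyl group carry no changing bond. The product holds a new six-membered ring of five carbon atoms and one oxygen atom, closed by the two new bonds. O7 is now the ring oxygen between C3 and C8, and C4 carries O1 as a carbonyl oxygen outside the ring.

Both barriers are electronic energies in the gas phase, counted from the separated molecules, on geometries from B3LYP-D3(BJ)/def2-SVP. At B3LYP/def2-SVP this step's barrier is 17.1 kcal/mol, at B3LYP-D3(BJ)/def2-SVP 11.7 kcal/mol: a move by -5.4 kcal/mol. The class's own record, 47 steps computed alike: a median move of -5.9 kcal/mol, eight of ten from -7.9 kcal/mol to -5.5 kcal/mol: this step lies over the upper end of that span. The barrier at B3LYP/def2-SVP with the class's median added came within 2.0 kcal/mol of the barrier at B3LYP-D3(BJ)/def2-SVP in eight of ten or more of these steps: allow for as much on a next step of the class. This step's own sum, 11.2 kcal/mol, misses its barrier at B3LYP-D3(BJ)/def2-SVP by 0.5 kcal/mol: within the allowance. With the geometries unchanged, a better level, ωB97M-V/def2-TZVP, gives this step a barrier of 19.4 kcal/mol.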